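`CC(=O)[C:6](C)=[N+:8]=[N-:9].N#CC[N:3]=[CH2:5]`

Two bonds to make, C6-C5 and N9-N3, and none to break outright: `CC(=O)[C:6](C)=[N+:8]=[N-:9].N#CC[N:3]=[CH2:5]>>CC(=O)[C@@:6]1(C)[N:8]=[N:9][N:3](CC#N)[CH2:5]1`. The step drawn here, read from left to right, is a 1,3-dipolar cycloaddition of a diazo compound to an imine.

The diazo compound is `CC(=O)[C:6](C)=[N+:8]=[N-:9]`. Its carbon, C6, carries a methyl group and an acetyl group and is double-bonded to N8, which is double-bonded in turn to N9, the end of the chain. N8 has the formal positive charge, N9 the formal negative one. The imine is `[CH2:5]=[N:3]CC#N`. Its double bond joins N3 to C5. C5 is a methylene end, with two hydrogens and no other group on it. N3 carries a cyanomethyl group, a methylene carbon with the cyano group on it. Neither molecule has a stereocentre as drawn.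

Now the pairing of the ends. C6, the carbon end of the diazo chain, bonds to C5, the carbon end of the imine, and N9, the nitrogen end of the chain, bonds to N3, the nitrogen end of the imine. C6-N8 drops to a single bond. C5-N3 drops to a single bond. N8-N9 is drawn as a double bond on both sides of the arrow, and the formal charges on N8 and N9 are gone on the product side. No hydrogen moves, and the acetyl and cyano groups take no part in the bond changes as drawn.

The product is `CC(=O)[C@:6]1(C)[CH2:5][N:3](CC#N)[N:9]=[N:8]1`, with a new five-membered ring that runs C6, N8, N9, N3, C5. C6 now bears the methyl group, the acetyl group, N8 and C5, and is drawn as a stereocentre. N3 bears the cyanomethyl group, N9 and C5.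

The geometries come from B3LYP-D3(BJ)/def2-SVP; the barriers, electronic energies in the gas phase, count from the separated molecules. 18.2 kcal/mol at M06-2X/def2-TZVP, 16.0 kcal/mol at ωB97M-V/def2-TZVP: this step's barrier moves by -2.2 kcal/mol between the two. Its class, 54 steps computed alike, has a median of -1.8 kcal/mol for that change, with eight of ten from -2.4 kcal/mol to -0.9 kcal/mol: this step lies inside that span. A next step of this class computed alike: its barrier at M06-2X/def2-TZVP plus the class's median, give or take 0.9 kcal/mol, is what to expect at ωB97M-V/def2-TZVP: it held in eight of ten or more of these steps. On this step itself 18.2 kcal/mol with the median added gives 16.4 kcal/mol, 0.4 kcal/mol from the 16.0 kcal/mol at ωB97M-V/def2-TZVP: within that allowance; with nothing added the two barriers lie 2.2 kcal/mol apart; this step is one of the 54 steps counted.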